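The groups at the reacting atoms can be read from the reaction as drawn: `COC(=O)C[NH2+:4][BH3-:9].C[C:1](C(F)(F)F)=[O:3]>>COC(=O)C[NH:4][BH2:9].C[C@@H:1](C(F)(F)F)[OH:3]`. In the amine borane `COC(=O)C[NH2+:4][BH3-:9]`, B9 stands directly on N4 and carries three hydrogens, one of them named H9. N4 has four neighbours: B9, two hydrogens, one of them named H4, and a methylene group. That methylene group links N4 to the carbonyl carbon of a methyl ester group, so the ester carbon lies two bonds from N4. The drawing puts a formal positive charge on N4 and a formal negative charge on B9. In the second molecule, `C[C:1](C(F)(F)F)=[O:3]`, C1 is a ketone carbon with a double bond to O3. C1 bears a methyl group and a trifluoromethyl group, and O3 has no other substituent.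

The step drawn here, read from left to right, is a transfer of two hydrogens from an amine borane to a carbonyl group.

The four heavy atoms at the centre of the change form two neighbouring pairs, B9 with N4 and C1 with O3, and each hydrogen crosses from the first pair to the second. H4 goes from N4 to O3, and H9 goes from B9 to C1. Two bonds form, H4-O3 and H9-C1, and two break, H4-N4 and B9-H9. C1-O3 drops to a single bond. All of this belongs to the same step as drawn.

The right-hand side shows the result at each atom. In `[BH2:9][NH:4]CC(=O)OC`, N4 has three neighbours: B9, one hydrogen and the methylene group, which still carries the ester group. B9 keeps two hydrogens and has lost its third, and the formal charges of the left-hand side are gone. The link between B9 and N4 is drawn as a single line on both sides. In `C[C@H:1]([OH:3])C(F)(F)F`, an alcohol, C1 has four different substituents: the former H9, the oxygen O3 with the former H4 on it, the methyl group and the trifluoromethyl group. C1 is therefore a stereocentre, and the product is drawn as one enantiomer.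

Energies are electronic, at B3LYP-D3(BJ)/def2-SVP in the gas phase, counted from the complex of the two partners; how far a bond has come means the share made of its change in Wiberg bond order between the path's two ends. The barrier comes to 7.5 kcal/mol, the reaction energy to -23.1 kcal/mol. At the saddle point H4-O3 measures 1.44 Å (bond order 0.24), H9-C1 measures 1.41 Å (bond order 0.39), H4-N4 measures 1.11 Å (bond order 0.64) and B9-H9 measures 1.36 Å (bond order 0.53). On the mean the four forming and breaking bonds have come 35% of their way at the saddle point; the 97 steps of its class computed alike show a median of 38%, eight of ten between 35% and 41%: this step lies at the lower edge of that span, within a point of its end. Up to a reaction energy of -15.3 kcal/mol, their median, these steps make up the more downhill half, with saddle points at a median of 38%; the other half at 39%: within a point of each other: in this class the two halves do not part; this step is of the more downhill half. Beside two other classes computed alike, from the most downhill on, each with its median reaction energy and the median of how far the bonds have come at its saddle points: a 1,3-dipolar cycloaddition of a diazo compound to an alkyne, 233 steps: -44.0 kcal/mol, 27%; this step's class, 97 steps: -15.3 kcal/mol, 38%; a [2+2] cycloreversion of a cyclobutanone to a ketene and an alkene, 32 steps: +22.7 kcal/mol, 52%. A next step of this step's class has 3 points to allow for around the class's median: eight of ten or more of its steps keep within that.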